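The groups on and next to the reacting atoms can be read from the reaction as drawn: `CNC(=O)[C@H]1C[C@@H:7]2[CH:2]=[CH:3][C@H:1]1[N:4]=[N:5]2>>CNC(=O)[C@H]1C[CH:7]=[CH:2][CH:3]=[CH:1]1.[N:5]#[N:4]`. The step drawn here, read from left to right, is a retro-Diels-Alder loss of dinitrogen from the bicyclic adduct of an azine and an alkene. C1 and C7 are the two bridgehead carbons of the reactant `CNC(=O)[C@H]1C[C@@H:7]2[CH:2]=[CH:3][C@H:1]1[N:4]=[N:5]2`, and each carries one hydrogen. Three bridges of two atoms join them. In one, N4 is bonded to C1 and N5 to C7, with a double bond between the two nitrogens. In another, C3 is bonded to C1 and C2 to C7, again with a double bond between the two bridge atoms. The third bridge is saturated: a methylene group is bonded to C7, and a ring carbon bonded to C1 carries one hydrogen and the methylamide group, attached through its carbonyl carbon. Two molecules stand on the product side: dinitrogen `[N:5]#[N:4]`, made of N4 and N5, and the cyclohexadiene `CNC(=O)[C@@H]1[CH:1]=[CH:3][CH:2]=[CH:7]C1`, whose conjugated diene runs through C7, C2, C3 and C1. C7-N5 breaks and N4-C1 breaks. No new bond joins atoms that were apart in the reactant. C7-C2 rises to a double bond, C1-C3 rises to a double bond, and C3-C2 drops to a single bond. N5-N4, drawn double in the reactant, is the triple bond of dinitrogen. Each reaction energy is taken between the separate, relaxed molecules of the two sides; the geometries come from B3LYP-D3(BJ)/def2-SVP and stay the same at both levels; all energies are electronic energies in the gas phase. This step's reaction energy reads -34.9 kcal/mol at B3LYP-D3(BJ)/def2-SVP and -41.2 kcal/mol at B3LYP-D3(BJ)/def2-TZVP, a shift of -6.3 kcal/mol. In this class, with 538 steps counted, the median shift is -5.9 kcal/mol, with eight of ten between -6.4 kcal/mol and -5.3 kcal/mol; this step is among those counted and lies inside that span. On a further step of the class, its reaction energy at B3LYP-D3(BJ)/def2-SVP less 5.9 kcal/mol stands for the one at B3LYP-D3(BJ)/def2-TZVP, give or take 0.6 kcal/mol, as far as that span reaches from the median; it is the shift's spread that the margin measures: how near either level comes to the true value is another matter. Worked on this step, -34.9 kcal/mol less 5.9 kcal/mol makes -40.8 kcal/mol, where B3LYP-D3(BJ)/def2-TZVP gives -41.2 kcal/mol; the difference, 0.4 kcal/mol, is inside the margin.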